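Let us put the ylide on the board: `C/[N+:8]([CH2-:2])=[CH:3]/[C:5](C)=O`. C2 is a methylene end with the formal negative charge, N8 carries a methyl group and the formal positive charge, and C3 carries an acetyl group through C5. Facing it we draw two terminal alkynes, `c1coc(C[C:6]#[CH:9])n1` and `COC(=O)OC[C:6]#[CH:9]`. In each, C9 bears a hydrogen and C6 bears a methylene group. Behind that methylene sits the one thing we have changed: an oxazol-2-yl ring in one member, a methoxycarbonyloxy group in the other. The reaction as we draw it for the ring member is `C/[N+:8]([CH2-:2])=[CH:3]/[C:5](C)=O.c1coc(C[C:6]#[CH:9])n1>>C[N:8]1[CH2:2][C:6](Cc2ncco2)=[CH:9][C@@H:3]1[C:5](C)=O`. We mark C3-C9 and C2-C6 as the two new bonds. Each product holds a five-membered ring with one nitrogen in it. The varied group stands on no reacting atom and next to none: it stands one methylene away from C6.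

What do the structures alone lead one to say? The forecaster reasoned that the methylene would insulate the alkyne from the varied group. It reasoned that both groups would withdraw inductively with comparable strength. The forecaster expected the methoxycarbonyloxy group to have a slight edge in polarising the alkyne, and it expected the oxazol-2-yl ring to have a slight edge in contact with the ylide. The forecaster concluded that the two barriers would be about the same, with a small gap.

The level is ωB97M-V/def2-TZVP//B3LYP-D3(BJ)/def2-SVP in the gas phase, the energies are given in electronic energy and a barrier is counted from the separated molecules, unless something else is named. The blind forecast that the two barriers would come out about the same does not hold: the barrier in electronic energy above the separated molecules at ωB97M-V/def2-TZVP//B3LYP-D3(BJ)/def2-SVP in the gas phase for the oxazol-2-yl member, 4.6 kcal/mol, is higher than that for the methoxycarbonyloxy member, 2.9 kcal/mol. On the size of the gap, the blind forecast of 0.5 kcal/mol for the gap between the two barriers in electronic energy above the separated molecules at ωB97M-V/def2-TZVP//B3LYP-D3(BJ)/def2-SVP in the gas phase came out 1.2 kcal/mol too small. In the calculation, the barrier in electronic energy above the separated molecules at ωB97M-V/def2-TZVP//B3LYP-D3(BJ)/def2-SVP in the gas phase of the oxazol-2-yl member lies 1.7 kcal/mol above that of the methoxycarbonyloxy member.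

Now we go to the two transition states and take the new bonds one at a time. The varied group hangs on C6 through the methylene. Our next bond is C2-C6. C2-C6 at the transition state of the methoxycarbonyloxy member, 2.42 Å, is longer than that bond at the transition state of the oxazol-2-yl member, 2.27 Å. At the other end of the alkyne, C9 meets C3. C3-C9 at the transition state of the oxazol-2-yl member, 2.50 Å, is longer than that bond at the transition state of the methoxycarbonyloxy member, 2.40 Å. We now hold the two distances against each other inside each structure. Across the oxazol-2-yl structure, C3-C9 at the transition state of the oxazol-2-yl member, 2.50 Å, is longer than C2-C6, 2.27 Å. Across the methoxycarbonyloxy structure, C3-C9 at the transition state of the methoxycarbonyloxy member, 2.40 Å, and C2-C6, 2.42 Å, are about the same.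

For the next points, bond orders are Wiberg bond orders in the IAO basis, at B3LYP-D3(BJ)/def2-SVP. Taking the methoxycarbonyloxy member on its own, C2-C6 and C3-C9 are about equally far along at the transition state of the methoxycarbonyloxy member. Across the pair, the two members are about the same in the share of its change in bond order that C3-C9 has made and the share of its change in bond order that C2-C6 has made, all at the transition state. As for the position on the path, the transition state is early in both members.

Where does the step end? The reaction energy in electronic energy between the separate, relaxed molecules of the two sides at ωB97M-V/def2-TZVP//B3LYP-D3(BJ)/def2-SVP in the gas phase for the methoxycarbonyloxy member, -74.0 kcal/mol, and that for the oxazol-2-yl member, -73.2 kcal/mol, are about the same.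

One more pair of barriers goes on the board. The barrier in electronic energy above the separated molecules at B3LYP-D3(BJ)/def2-SVP in the gas phase for the methoxycarbonyloxy member, -1.2 kcal/mol, is lower than that for the oxazol-2-yl member, 0.7 kcal/mol.

Does the C3-C9 distance at the transition state go along with the barrier here?

In this pair the lower barrier in electronic energy above the separated molecules at ωB97M-V/def2-TZVP//B3LYP-D3(BJ)/def2-SVP in the gas phase goes with the shorter C3-C9 distance at the transition state.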